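`CC[C:3]#[N+:6][N-:2]C.C[C:7]#[C:1]CO`

Study notes, ring first. The reacting atoms form a ring of five atoms: C3, N6 and N2 from one molecule, C7 and C1 from the other. The reaction as drawn: `CC[C:3]#[N+:6][N-:2]C.C[C:7]#[C:1]CO>>CC[c:3]1[n:6][n:2](C)[c:7](C)[c:1]1CO`. The step drawn here, read from left to right, is a 1,3-dipolar cycloaddition of a nitrile imine to an alkyne.

Reading the left side: C3 carries an ethyl group and is triply bonded to N6, which has the formal positive charge. N2, bonded to N6, has the formal negative charge and carries a methyl group. In the other molecule, C7 and C1 share a triple bond; C7 carries a methyl group and C1 a hydroxymethyl group.

Reading the right side: all five atoms now sit in one ring, and the formal charges are gone. Two bonds form, C3-C1 and N2-C7. That pairing puts the ethyl group and the hydroxymethyl group on neighbouring ring atoms, and likewise the two methyl groups on N2 and C7. N6 gains no new partner; it stays between C3 and N2. C3-N6, N6-N2 and C1-C7 stay as links in the ring.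

Conventions for these notes: what follows is electronic energy at B3LYP-D3(BJ)/def2-SVP in the gas phase, with each barrier counted from the complex of the two partners, wherever nothing else is named. Also, bond orders are Wiberg bond orders in the IAO basis.

Now the path, from the reactant end. Where does the transition state lie? The transition state comes at 21% of the stretch of the path in which the bonds change.

The atoms to look at are C3 with C1, and N2 with C7. 21% into the stretch of the path in which the bonds change, the electronic energy at B3LYP-D3(BJ)/def2-SVP in the gas phase stands at 11.2 kcal/mol above the complex of the two partners; C3-C1 is 2.35 Å long (bond order 0.21), N2-C7 is 2.43 Å long (0.18).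

How high is the barrier? The climb comes out as an 11.2 kcal/mol barrier above the complex of the two partners, in electronic energy at B3LYP-D3(BJ)/def2-SVP in the gas phase. Right beside it stands a 12.3 kcal/mol barrier above the complex of the two partners, in electronic energy at ωB97M-V/def2-TZVP//B3LYP-D3(BJ)/def2-SVP in the gas phase.

How far have the bond changes come at the transition state? Judged by how far the bond changes have come at the transition state, 15% on average (under 40% early, over 60% late), the transition state is early; the per cent of the stretch says where it lies on the way, which is another measure. Along the path the bonds change in one stage.

Now back to C3 with C1, and N2 with C7, in the last stretch of the bond changes. 97% into the stretch of the path in which the bonds change, the electronic energy at B3LYP-D3(BJ)/def2-SVP in the gas phase stands at 80.2 kcal/mol below the complex of the two partners; C3-C1 is 1.46 Å long (bond order 1.23), N2-C7 is 1.41 Å long (1.18).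

From the point at 97% of that stretch the energy has 24.2 kcal/mol yet to fall to the minimum at the product end of the path. The calculation gives a reaction energy of -104.4 kcal/mol between the minima at the two ends of the path, in electronic energy at B3LYP-D3(BJ)/def2-SVP in the gas phase.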